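`C[C@@:4]1(C(F)F)[CH:5]=[CH:7][O:9]1>>C/[C:4](C(F)F)=[CH:5]/[CH:7]=[O:9]`

`C[C@@:4]1(c2c(F)c(F)c(F)c(F)c2F)[CH:5]=[CH:7][O:9]1>>C/[C:4](c1c(F)c(F)c(F)c(F)c1F)=[CH:5]/[CH:7]=[O:9]`

Read from left to right, both reactions drawn here are of one class: each is a four-electron ring opening of a 2H-oxete.

Both reactants share one frame: a four-membered ring of three carbon atoms and one oxygen atom, with one carbon-carbon double bond in it. The ring runs from C4 to C5, from C5 to C7, from C7 to O9 and from O9 back to C4, and the double bond lies between C5 and C7. C4 is the saturated ring carbon and a stereocentre as drawn; it bears a methyl group and the one group that differs. C5 and C7 each carry one hydrogen. In both reactions one bond breaks, O9-C4, and the ring opens. No new connection between atoms forms. C5-C4 rises to a double bond, C7-C5 drops to a single bond, and O9-C7 rises to a double bond. In the difluoromethyl member, the group on C4 is a carbon bearing two fluorine atoms and one hydrogen. In the pentafluorophenyl member, it is a six-membered carbon ring with five fluorine atoms, joined to C4 through its one ring carbon that bears no fluorine. In each member this group sits directly on C4, an atom of the breaking bond. Each product is an open-chain unsaturated aldehyde: C7 and O9 make up the aldehyde group, and C4 keeps the methyl group and the varied group at the far end of the chain.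

Every barrier below is an electronic energy at B3LYP-D3(BJ)/def2-SVP; no structure is optimised anew in the solvent model: the geometries are the gas-phase ones; for either member a barrier is the height above the reactant at its lowest located minimum; a gap is called only where it is larger than 1.0 kcal/mol.

The difluoromethyl member comes to a barrier of 24.8 kcal/mol in the gas phase, the pentafluorophenyl member to one of 23.9 kcal/mol; the gap, 0.9 kcal/mol, is too close to call.

The barriers in a conductor-like polarizable continuum model of acetonitrile are 23.4 kcal/mol for the difluoromethyl member and 22.3 kcal/mol for the pentafluorophenyl member; between the two lies a gap of 1.1 kcal/mol, the pentafluorophenyl member being the lower.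

The change from the gas phase to the conductor-like model of acetonitrile moves the difluoromethyl member's barrier by -1.4 kcal/mol and the pentafluorophenyl member's by -1.6 kcal/mol; with its sign, as the pentafluorophenyl member's barrier less the difluoromethyl member's, the gap reads -0.9 kcal/mol and then -1.1 kcal/mol: a move of 0.2 kcal/mol.

For the 368 pairs counted in this class, which 264 reactions make up, by size, the median move is 1.8 kcal/mol for a barrier and 0.4 kcal/mol for a gap, and eight gaps of ten move by 0.9 kcal/mol or less; the order that is called in the gas phase, in 296 pairs, stands in the conductor-like model of acetonitrile in 287, is turned round in none and is too close to call in 9; this pair is among those counted.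

With a further pair of the class in view, take the gap in the gas phase as the estimate of the gap in the conductor-like model of acetonitrile, usually to within 0.9 kcal/mol; against a gap's 0.4 kcal/mol, a barrier's own median move is 1.8 kcal/mol: twice as much or more; these numbers leave aside how near the continuum model comes to the truth.

With 0.2 kcal/mol, the move of this pair's gap lies within the allowance of 0.9 kcal/mol; the order of the two is too close to call in the gas phase and called in the conductor-like model of acetonitrile, with the pentafluorophenyl member the lower.

How often such an estimate holds was counted on some computed cases of the class; for further cases it may hold less often.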